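What does the calculation make of this step, `C(OCCc1ccc(cc1)Cl)(=O)c1cn[c:5](cn1)[Cl:3].c1ccc[n-:7]1>>c1(C(OCCc2ccc(cc2)Cl)=O)cn[c:5](cn1)-[n:7]1cccc1.[Cl-:3]`, and how close does a forecast from the structures alone come?

The forecaster thought that the ring should be strongly activated by its two nitrogens and by the ester group. Let us look at what that thought was aimed at. The substrate has a six-membered ring holding two nitrogens, and an ester group hangs on that ring. Chlorine sits on C5, and the pyrrolide carries its formal negative charge on N7. The second chlorine, on the benzene ring at the end of the ester chain, is not among the bonds that change. C5-N7 forms and C5-Cl3 breaks.

The change drawn is an attack of an anion on a halogen-bearing aromatic carbon.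

Now let us go on with the forecaster, one thought at a time. The forecaster reasoned that the pyrrolide should be fairly stabilised by spreading its charge over its five-membered ring. It expected one nearly concerted event with the incoming nitrogen and the departing chlorine both partly bonded. The forecaster argued that the two partners would have to give up their electrostatic contacts and reorganise. The forecaster judged that those lost contacts should push the barrier up, while the activated ring should hold it down. For C5-Cl3 the forecaster expected a clear stretch, since chloride departure should be well under way in a concerted event. The forecaster reasoned that C5-N7 would need to be fairly advanced for chloride to be expelled, since the pyrrolide should be a weak, delocalised donor.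

Now we can take the calculation, one item at a time.

Energies and geometries were taken from a neural network potential, OrbMol v2. In what follows, barriers start from the complex of the two partners, as gas-phase free energy (low modes after Grimme, at 298 K and 1 atm).

The whole step comes with a -38.5 kcal/mol reaction energy, from the first minimum to the last, the products lying together as one complex. How high is the climb? The calculation returns a 5.7 kcal/mol barrier. The blind guess of 10.0 kcal/mol for the barrier lay 4.3 kcal/mol too high. The start is one located arrangement of the partners, in one conformer, which need not be the lowest.

Next, how far have the two bonds changed? Bond orders (Wiberg) and charges come from GFN2-xTB. We find a bond order of 0.32 for C5-N7 in the transition state and a bond order of 0.94 for C5-Cl3. Charge belongs to the same picture: the substrate has taken up electron density at the transition state, and the pyrrolide has given up electron density at the transition state.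

Now the lengths, taking the forming bond next. For this bond we have C5-N7 measuring 1.39 Å at the product end, set against C5-N7 measuring 2.13 Å at the saddle. The guess of 1.85 Å for C5-N7 turned out 0.28 Å too short.

The breaking bond remains. Here we have C5-Cl3 at 1.73 Å at the start of the path, set against C5-Cl3 measuring 1.76 Å in the transition state. The forecast of 2.02 Å for C5-Cl3 came out 0.26 Å too long. The potential approximates ωB97M-V/def2-TZVPD. The energy of the saddle point was lowered by three tenths of a kcal/mol, a shift fitted to DFT on related steps.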